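Shown `c1(ccc(Oc2ccccc2)cc1)-c1c2c(N)ncnc2n(c1)[C@H]1CC[C@@H]([N:9]([C@@H](C(=O)O)CO)CCC[CH2:5][Br:7])CC1>>[CH2:5]1[N+:9](CCC1)([C@H]1CC[C@@H](n2cc(c3c(ncnc23)N)-c2ccc(cc2)Oc2ccccc2)CC1)[C@H](CO)C(O)=O.[Br-:7]`, the forecaster thought of charge: a neutral molecule would become an ion pair. As drawn, the step is a cyclisation in which an amine drives out bromide from its own chain. In the reactant, N9 bears a chain of four carbons that ends in C5, and C5 bears Br7. N9 also carries the cyclohexane ring and a carbon with a carboxylic acid group and a hydroxymethyl group. In the product, N9 bears a formal positive charge and bromide stands apart as an anion.

The forecaster reasoned that the gas phase would offer nothing to ease the developing charges, and it thought this the main cost of the step. The forecaster thought that closing a five-membered ring would be favourable. It also expected the tether to bend N9, C5 and Br7 somewhat away from a line. The acid group next to N9 should reduce the nucleophilicity of N9 a little. The strongest relief was expected from the acid and hydroxyl protons. The forecaster reasoned that these protons would reach the departing bromine in weak contacts and offset much of the cost of separating the charges. It also expected the ammonium centre to stay close to the departing anion. The large aromatic framework should add a small further relief. The forecaster concluded that the barrier should lie well below that of an unassisted intermolecular reaction of the same charge-separating type. At the saddle point, C5-Br7 should be stretched strongly, with much of the charge transfer to bromine complete. N9-C5 should be well formed there but long.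

Behind the coordinates and energies stands OrbMol v2, a neural network potential. Barriers start from the path's first minimum, as gas-phase electronic energy. The ring closure has a barrier that comes to 27.6 kcal/mol. The blind forecast of 23.0 kcal/mol for the barrier ended up 4.6 kcal/mol too low. The step also carries a -6.7 kcal/mol reaction energy from start to end of the path, where the products stay together as an ion pair. The path was followed from a single starting conformer.

The saddle point itself comes next. GFN2-xTB provided the bond orders, of Wiberg's kind. Its two changing bonds appear as N9-C5 with a bond order of 0.37 in the transition structure and C5-Br7 with a bond order of 0.51. For the bond to bromine, the reactant has C5-Br7 at 1.96 Å at the start of the path, and the optimised saddle point has a C5-Br7 distance of 2.56 Å in the transition state. The forecast of 2.55 Å for C5-Br7 proved 0.01 Å too short. On the nitrogen side, the product has an N9-C5 distance of 1.53 Å at the end of the path, and the saddle point has an N9-C5 distance of 1.99 Å at the transition state. The guess of 2.07 Å for N9-C5 came out 0.08 Å too long. The potential mimics ωB97M-V in def2-TZVPD.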